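Bonds first, straight from the drawing: `[C@@](O)(C(F)(F)F)(C)C(=O)N(C[CH:5]=[CH2:6])c1[c:3]cc(cn1)S(=O)(c1ccccc1)=O>>c1ccc(cc1)S(c1cnc2[c:3]([C@H:5](CN2C(=O)[C@@](C(F)(F)F)(O)C)[CH2:6])c1)(=O)=O`. C5-C3 forms. No drawn bond breaks. C6-C5 drops to a single bond. That is my list, and I commit to it. The change drawn is an attack of an aryl radical on an allyl group that makes a five-membered ring.

Now the neighbours. C3 is the pyridine ring carbon that carries the radical in the reactant. It is bonded to the ring carbon bearing the amide nitrogen. The phenylsulfonyl group stands on the same ring, one carbon removed from C3. C5 is the inner alkene carbon, with one hydrogen and the methylene that links it to the nitrogen. C6 is the terminal methylene. In the product it stands outside the new ring and carries the radical. The amide nitrogen also holds the acyl group, whose stereocentre bears hydroxyl, methyl and trifluoromethyl groups.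

Two questions on geometry. How close are C5 and C3 in the transition state? How much has C6-C5 stretched there? I take the reactant as my reference, and it has C6-C5 measuring 1.32 Å in the path's first minimum. The transition state has a C5-C3 length of 2.31 Å at the saddle, together with C6-C5 measuring 1.34 Å at the transition state. I compare the product, which has a C5-C3 distance of 1.51 Å at the end of the path and C6-C5 at 1.48 Å at the end of the path.

Next, how high is the barrier? I fix the convention: the scale is gas-phase free energy (1 atm, 298 K, low modes treated after Grimme), from the reactant-side minimum. The source of the coordinates and energies is OrbMol v2, which is a neural network potential. This step has a 2.7 kcal/mol barrier. And where does the step finish? Closing the ring comes with a -35.6 kcal/mol reaction energy, from the first minimum to the last. The path was followed from one starting conformer. The potential was trained to match ωB97M-V in def2-TZVPD.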